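Which bonds between the labelled atoms change in `COC(=O)C[C:9]#[N+:5][S-:7].CC(C)(C)[C:4]#[CH:2]>>COC(=O)C[c:9]1[n:5][s:7][cH:2][c:4]1C(C)(C)C`, and how far does the computed barrier of this step depend on the calculation behind it?

The step drawn here, read from left to right, is a 1,3-dipolar cycloaddition of a nitrile sulfide to an alkyne.

C9-C4 and S7-C2 are the two bonds that have to be made. Nothing has to be broken outright: C9-N5 and C4-C2, both drawn as triple bonds on the left, remain as bonds between the same atoms and are ring bonds on the right.

The nitrile sulfide `COC(=O)C[C:9]#[N+:5][S-:7]` is a chain of C9, N5 and S7 in which N5 carries the formal positive charge and S7 the formal negative charge. S7 is terminal, bonded to N5 alone. C9 carries a methylene group, and that methylene bears a methyl ester. The alkyne `[CH:2]#[C:4]C(C)(C)C` is terminal: C2 carries one hydrogen, and C4 carries a tert-butyl group.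

The two ends of the chain, C9 and S7, are the atoms that take up the alkyne, and the drawn product fixes which end goes where: C9 meets the substituted carbon C4, and S7 meets the hydrogen-bearing carbon C2. The middle atom, N5, gains no new bond. The ester group and the tert-butyl group take part in no bond change.

The product `COC(=O)C[c:9]1[n:5][s:7][cH:2][c:4]1C(C)(C)C` holds one new five-membered ring of C9, N5, S7, C2 and C4, and its formal charges are gone; C9 bears the ester arm, C4 the tert-butyl group, C2 its hydrogen, and N5 and S7 bear no substituent.

Barriers from the separated molecules, in electronic energy, in the gas phase, on geometries optimised at B3LYP-D3(BJ)/def2-SVP.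

From M06-2X/def2-TZVP to ωB97M-V/def2-TZVP this step's barrier goes from 17.0 kcal/mol to 14.8 kcal/mol: by -2.2 kcal/mol.

Its class, 298 steps computed alike, has a median of -1.8 kcal/mol for that change, with eight of ten from -2.5 kcal/mol to -1.2 kcal/mol: this step lies inside that span.

What to allow for on a next step of this class computed alike: 0.7 kcal/mol around the barrier at M06-2X/def2-TZVP with the class's median added, as in eight of ten or more of these steps.

For this step too the sum came within the allowance: 15.2 kcal/mol, 0.4 kcal/mol from its barrier at ωB97M-V/def2-TZVP.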